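Look at what sits on the reacting atoms in this reaction: `C(NCC)(=S)Nc1cc(-n2cnc(c2)CN2CCN(C[C:8]#[CH:5])CC2)ncn1.C1([N:1]=[N+:4]=[N-:9])CCCCC1>>C1N(C[c:8]2[n:9][n:4][n:1](C3CCCCC3)[cH:5]2)CCN(Cc2ncn(c2)-c2ncnc(NC(=S)NCC)c2)C1`. What do you find on the alkyne? C5 carries only its hydrogen, while C8 carries a methylene group, and that group is bonded to a ring nitrogen. The thiourea end of the substrate stands many bonds away from both carbons. And on the azide? N1 bears the cyclohexyl ring, N4 is the middle nitrogen, and N9 is the bare terminal nitrogen.

Which bonds have to form? C5-N1 forms and C8-N9 forms, and in the product C5 and C8 share a ring with N1, N4 and N9. This is a cycloaddition of an azide to a terminal alkyne that gives the 1,4-triazole.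

What would you expect from the structures? The forecaster was given the drawings, the bonds that change, the method and what was asked, but no number. The forecaster judged the alkyne essentially unactivated. It expected little electronic help from the cyclohexyl group. The forecaster reasoned that both partners would have to distort. It expected dispersion contact between the cyclohexyl ring and the large substrate to lower an electronic barrier somewhat.

What about the two new bonds? The forecaster reasoned that the cyclohexyl group would hinder N1. It expected the unhindered N9 to come closer to C8. It thought C8 best able to carry the polarisation. It therefore expected C8-N9 to be slightly shorter than C5-N1 at the saddle point. Energies and structures stem from OrbMol v2, a neural network potential. The potential imitates ωB97M-V/def2-TZVPD. A small network trained on similar steps at the potential's target DFT level corrected both geometries and energies.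

Now you can open the calculation. How long are the forming bonds at the saddle point? The optimised structure has a C5-N1 separation of 2.15 Å and C8-N9 at 2.15 Å at the saddle. The guess of 2.20 Å for C5-N1 proved 0.05 Å too long. For the other bond, the guess of 2.12 Å for C8-N9 ended up 0.03 Å too short.

Charges and Wiberg bond orders are those of GFN2-xTB. What do the forming bonds look like on that count? You find C5-N1 with a bond order of 0.25 in the transition state and C8-N9 with a bond order of 0.27. What of the bonds inside each partner? The alkyne unit shows C5-C8 with a bond order of 2.58. The azide unit shows N1-N4 with a bond order of 1.49 and N4-N9 with a bond order of 2.05.

How high is the climb? For the energies, the measure is gas-phase electronic energy, from the separated molecules. You are looking at a 14.7 kcal/mol barrier. The blind forecast of 20.0 kcal/mol for the barrier ended up 5.3 kcal/mol too high. One initial conformer underlies the barrier.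

Where does the step end? Here the computation returns a -78.8 kcal/mol reaction energy between the separated, relaxed molecules of the two sides.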